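The ring of atoms in which the bonds change has five members at the saddle point of the reaction `CC(=O)[C:1]#[N+:4][O-:2].FC(F)(F)[C:3]#[CH:9]>>CC(=O)[c:1]1[n:4][o:2][cH:9][c:3]1C(F)(F)F`: C1, N4 and O2 come from the nitrile oxide, C3 and C9 from the alkyne. In the nitrile oxide `CC(=O)[C:1]#[N+:4][O-:2]` an acetyl group stands on C1, and C1 is triply bonded to N4. N4 carries a formal positive charge and is singly bonded to O2, which carries a formal negative charge. The alkyne `[CH:9]#[C:3]C(F)(F)F` is terminal: C3 bears the trifluoromethyl group, C9 bears a hydrogen, and a triple bond joins the two. The three-atom unit of the first partner ends in C1 and O2, and the triple bond of the second ends in C3 and C9, so four atoms stand ready for the new bonds. The product as drawn fixes the pairing: C1 is joined to C3, and O2 is joined to C9. Two bonds form in the same step, C1-C3 and O2-C9. C1-N4 drops to a double bond, and C3-C9 drops to a double bond. The product `CC(=O)[c:1]1[n:4][o:2][cH:9][c:3]1C(F)(F)F` is an isoxazole, a five-membered ring that runs C1, N4, O2, C9, C3 and back to C1. Neither formal charge remains as drawn, for N4 and O2 are now neutral ring atoms. No atom is lost on the way: C9 keeps its hydrogen, the acetyl group stays on C1, and the trifluoromethyl group stays on C3, so that the two groups end up on neighbouring ring carbons. How high is the barrier to closing this ring? No structure was relaxed in a solvent: each number there rests on single points at the gas-phase geometries and is set against the gas phase; energies are electronic, at B3LYP-D3(BJ)/def2-SVP, the barrier counted from the complex of the two partners; 0.5 kcal/mol or less counts as about the same. The calculation finds a barrier of 14.8 kcal/mol in the gas phase for the step. The conductor-like model raises the barrier by 0.6 kcal/mol in acetonitrile and raises it by 0.3 kcal/mol in toluene: the second counts as about the same as in the gas phase. SMD raises the barrier by 0.7 kcal/mol in acetonitrile and raises it by 0.6 kcal/mol in toluene. For each solvent the two continuum models, the conductor-like one and SMD, give barriers within 0.5 kcal/mol of each other. By charge is meant the IAO charge. The labelled atoms are the five ring atoms C1, N4, O2, C3 and C9 as drawn: at them C1-C3 and O2-C9 form, C1-N4 and C3-C9 drop to double bonds, and N4-O2 is drawn as a single bond on both sides of the arrow. Signs aside, the labelled atoms bear 0.17 e less charge at the transition state than at the reactant end of the path. In every 100 steps computed alike whose labelled atoms bear over 0.10 e less charge, signs aside, at the transition state, acetonitrile in the conductor-like model lowers the barrier in 31, raises it in 33 and leaves it about the same in 36: this step belongs to the 33 with the higher barrier; in SMD acetonitrile raises this step's barrier.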